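`C/[CH:10]=[CH:1]\Cl.Fc1cc(F)cc([C:4](=[O:6])[O:3][OH:9])c1>>C[C@@H:10]1[C@H:1](Cl)[O:9]1.Fc1cc(F)cc([C:4]([OH:6])=[O:3])c1`

`C/[CH:10]=[CH:1]\OC(F)(F)F.Fc1cc(F)cc([C:4](=[O:6])[O:3][OH:9])c1>>C[C@@H:10]1[C@H:1](OC(F)(F)F)[O:9]1.Fc1cc(F)cc([C:4]([OH:6])=[O:3])c1`

The pair shown is made of two reactions of a single class: from left to right as drawn, an epoxidation of an alkene by a peracid (the Prilezhaev reaction) each time.

The single change between the two structures is the group on C1: a chlorine atom in the chloro member, a trifluoromethoxy group in the trifluoromethoxy member. On the left-hand side of each reaction stand two molecules. One is an alkene whose double bond joins C1 to C10, with a methyl group on C10. The other is the peracid, a benzene ring with two fluorine atoms and the carbon C4, which bears O6 by a double bond and O3 by a single bond, with O3 bonded to O9 and O9 to H9. On the right-hand side stand an epoxide and a carboxylic acid. The epoxide is a three-membered ring. In both members the right-hand side has C10-O9, C1-O9 and H9-O6, three new bonds, while O9-H9 and O9-O3 are lost. C10-C1 drops to a single bond, O3-C4 rises to a double bond and C4-O6 drops to a single bond. In the chloro member the chlorine atom is bonded directly to C1, an atom whose bonds change, on the left-hand side as on the right-hand side, where C1 is a ring atom of the epoxide. In the trifluoromethoxy member the group holds that same position on each side: its oxygen is bonded to C1, and its carbon, which carries the three fluorine atoms, is bonded to that oxygen.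

Reaction energies are ranked with their signs, the more negative being the lower, and not ranked at 1.0 kcal/mol or less apart; neither the kind of energy nor the medium changes: each number is an electronic reaction energy in the gas phase; right-hand side less left-hand side, taken between the separate, relaxed molecules of the two sides: that is either member's reaction energy; structures are not part of the comparison: reactants and products are those optimised at B3LYP-D3(BJ)/def2-SVP for both levels.

At B3LYP-D3(BJ)/def2-SVP, -50.3 kcal/mol is computed as the reaction energy of the chloro member, -52.4 kcal/mol as that of the trifluoromethoxy member: the trifluoromethoxy member is lower in reaction energy by 2.1 kcal/mol.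

The chloro member has a reaction energy of -47.6 kcal/mol at B3LYP-D3(BJ)/def2-TZVP, the trifluoromethoxy member one of -49.5 kcal/mol: the trifluoromethoxy member is lower in reaction energy by 1.9 kcal/mol.

Run the trifluoromethoxy member's reaction forwards and the chloro member's backwards, on paper: the energy of that exchange is the trifluoromethoxy member's reaction energy less the chloro member's.

The chloro member's reaction energy shifts by +2.7 kcal/mol between B3LYP-D3(BJ)/def2-SVP and B3LYP-D3(BJ)/def2-TZVP; the trifluoromethoxy member's shifts by +2.9 kcal/mol; the difference between the two changes by 0.2 kcal/mol, from -2.1 kcal/mol to -1.9 kcal/mol.

The count for this class covers 570 pairs built from 412 reactions: by size, reaction energies shift by 2.9 kcal/mol in the median and differences change by 0.2 kcal/mol; eight in ten differences change by no more than 0.5 kcal/mol; 314 pairs can be ranked at B3LYP-D3(BJ)/def2-SVP, and at B3LYP-D3(BJ)/def2-TZVP the ranking is unchanged in 302, reversed in none and lost, as too close, in 12; this pair was itself counted.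

For one more pair from the class, the difference at B3LYP-D3(BJ)/def2-SVP serves as the estimate at B3LYP-D3(BJ)/def2-TZVP, to within 0.5 kcal/mol eight times out of ten; in 302 of the 314 ranked pairs the lower member stays the same; the 0.2 kcal/mol of a difference compares with 2.9 kcal/mol for a reaction energy on its own: at least double; the counts compare one setting with the other and give no verdict on either level.

For this pair the rule is off by 0.2 kcal/mol, a miss within the 0.5 kcal/mol that covers eight pairs in ten; the trifluoromethoxy member stays the lower member, at B3LYP-D3(BJ)/def2-SVP and at B3LYP-D3(BJ)/def2-TZVP.

How often such an estimate holds was counted on some computed cases of the class; for further cases it may hold less often.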